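Bonds to make and break in `CCC[CH2:7][OH:4].COC(=O)OC[CH:8]=[O:3]>>CCC[CH:7]=[O:4].COC(=O)OC[CH2:8][OH:3]`: H7-C8 and H4-O3 form, H7-C7 and O4-H4 break. Reading the labels, C7 carries O4 and H7, and O4 carries H4. So the two hydrogens that travel start on neighbouring atoms of the alcohol. They end on neighbouring atoms of the other molecule, the former H7 on C8 and the former H4 on O3. C7-O4 rises to a double bond, and C8-O3 drops to a single bond. The propyl chain on C7 and the carbonate group beyond C8 are drawn alike on both sides.

The step drawn here, read from left to right, is an uncatalysed transfer of two hydrogens from an alcohol to a carbonyl group.

Note for later: the saddle point and the minima on both sides were optimised at B3LYP-D3(BJ)/def2-SVP. Every other level in these notes is a single point on those geometries. Three things to settle for this one saddle point. How high is the barrier at each level? What is the reaction energy at each level? Against the geometry's own level, which way does each barrier shift, and by how much?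

The setting, unless another is named: electronic energy, B3LYP-D3(BJ)/def2-SVP, the gas phase, with a barrier measured from the separated molecules. My starting entry is a 15.8 kcal/mol barrier at B3LYP-D3(BJ)/def2-SVP in the gas phase, in electronic energy, above the separated molecules.

Now the single points, one functional at a time. The first entry is a 23.6 kcal/mol barrier at M06-2X/6-311+G(d,p)//B3LYP-D3(BJ)/def2-SVP in the gas phase, in electronic energy, above the separated molecules. The next entry, which shares its basis set with the geometry's own level, is a 19.2 kcal/mol barrier at ωB97X-D/def2-SVP//B3LYP-D3(BJ)/def2-SVP in the gas phase, in electronic energy, above the separated molecules. With that same functional and a different basis set, the calculation gives a 23.1 kcal/mol barrier at ωB97X-D/def2-TZVP//B3LYP-D3(BJ)/def2-SVP in the gas phase, in electronic energy, above the separated molecules.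

Now the reaction energies, in the same order, with the geometry's own level at the head. That level has a reaction energy of -6.5 kcal/mol at B3LYP-D3(BJ)/def2-SVP in the gas phase, in electronic energy, between the separate, relaxed molecules of the two sides. The first single point has a reaction energy of -5.1 kcal/mol at M06-2X/6-311+G(d,p)//B3LYP-D3(BJ)/def2-SVP in the gas phase, in electronic energy, between the separate, relaxed molecules of the two sides. The second has a reaction energy of -6.2 kcal/mol at ωB97X-D/def2-SVP//B3LYP-D3(BJ)/def2-SVP in the gas phase, in electronic energy, between the separate, relaxed molecules of the two sides. The third has a reaction energy of -5.2 kcal/mol at ωB97X-D/def2-TZVP//B3LYP-D3(BJ)/def2-SVP in the gas phase, in electronic energy, between the separate, relaxed molecules of the two sides.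

Back to the barrier, this time as shifts against the geometry's own level, taking the single points in the same order.

Going from B3LYP-D3(BJ)/def2-SVP to M06-2X/6-311+G(d,p)//B3LYP-D3(BJ)/def2-SVP, in electronic energy in the gas phase, raises the barrier, counted from the separated molecules, by 7.8 kcal/mol. For the second single point, going from B3LYP-D3(BJ)/def2-SVP to ωB97X-D/def2-SVP//B3LYP-D3(BJ)/def2-SVP, in electronic energy in the gas phase, raises the barrier, counted from the separated molecules, by 3.4 kcal/mol. For the third, going from B3LYP-D3(BJ)/def2-SVP to ωB97X-D/def2-TZVP//B3LYP-D3(BJ)/def2-SVP, in electronic energy in the gas phase, raises the barrier, counted from the separated molecules, by 7.3 kcal/mol.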